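`C[N+:5](=[CH2:6])[N-:1]C(=O)c1ccccc1.N#CC[C:3]#[CH:4]>>C[N:5]1[CH2:6][C:3](CC#N)=[CH:4][N:1]1C(=O)c1ccccc1`

`COC(=O)[N-:1][N+:5](C)=[CH2:6].N#CC[C:3]#[CH:4]>>COC(=O)[N:1]1[N:5](C)[CH2:6][C:3](CC#N)=[CH:4]1`

Taken from left to right as drawn, each of the two reactions is a 1,3-dipolar cycloaddition of an azomethine imine to an alkyne.

One group is changed between the two reactions: the carbonyl carbon carries a phenyl ring in the phenyl member and a methoxy group in the methoxy member. On the left-hand side of each reaction stand two molecules. One is the azomethine imine: N5 carries a methyl group and a positive charge, is double-bonded to the methylene carbon C6, and is single-bonded to N1, which carries a negative charge and the carbonyl carbon. The other, the same in both members, is a terminal alkyne: C4 bears a hydrogen, and C3 bears a cyanomethyl group. On the right-hand side of each reaction stands one molecule, built around a five-membered ring of two nitrogens and three carbons. Two bonds are new there, C6-C3 and N1-C4, and they close that ring. No link between two atoms is gone: C6-N5 drops to a single bond, C3-C4, triple on the left, is a double bond on the right, and neither N1 nor N5 carries a charge on the right. On both sides the changed group sits on the carbonyl carbon, which is bonded to N1, so one atom stands between the group and N1, an atom whose bonds change.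

The reaction energies compared come from the single level B3LYP-D3(BJ)/def2-SVP, for the gas phase; either member's reaction energy is a difference between the separate, relaxed molecules of the two sides: right-hand side less left-hand side; lower means further towards the negative; at 1.0 kcal/mol or less apart, two reaction energies are too close to call; reactants and products keep the structures optimised at B3LYP-D3(BJ)/def2-SVP, where their harmonic frequencies are computed as well; each free energy is that of ideal gases at 1 atm and 298.15 K; two molecules end as one in both reactions: translation and rotation are given up for vibration, a loss of entropy that the free energy counts and the electronic energy does not.

The phenyl member's reaction energy in electronic energy amounts to -64.5 kcal/mol, the methoxy member's to -71.4 kcal/mol; the two differ by 6.9 kcal/mol, with the methoxy member the lower.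

In free energy, -47.1 kcal/mol is computed as the reaction energy of the phenyl member, -53.8 kcal/mol as that of the methoxy member; the difference comes to 6.7 kcal/mol, and the lower value belongs to the methoxy member.

The difference, the methoxy member's reaction energy less the phenyl member's, is itself a reaction energy: that of a formal exchange, the methoxy member's reaction run forwards and the phenyl member's run backwards.

As the kind of energy changes, the phenyl member's reaction energy shifts by +17.4 kcal/mol, the methoxy member's by +17.6 kcal/mol; the difference reads -6.9 kcal/mol in electronic energy and -6.7 kcal/mol in free energy and so changes by 0.2 kcal/mol.

For this class the count runs over 263 pairs, which draw on 257 reactions: the median sizes are 18.0 kcal/mol for the shift of a reaction energy and 0.5 kcal/mol for the change of a difference; in eight pairs out of ten the change stays at 1.0 kcal/mol or less; for the 197 pairs that can be ranked in electronic energy, the ranking in free energy is the same in 194, reversed in none and too close to call in 3; this pair was itself counted for the class.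

Given a further pair from this class, estimate the difference in free energy by the one in electronic energy; eight times out of ten the two lie within 1.0 kcal/mol; the ranking is kept in 194 of 197 ranked pairs; one reaction energy alone shifts by 18.0 kcal/mol in the median, at least double the 0.5 kcal/mol of a difference; the accuracy of the harmonic treatment is not what these counts test.

Held against that rule, this pair's difference changes by 0.2 kcal/mol, within the rule's 1.0 kcal/mol; and the methoxy member keeps the lower reaction energy from electronic energy to free energy.

How often such an estimate holds was counted on some computed cases of the class; for further cases it may hold less often.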